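Exam question: for the reaction of the azide with the alkyne, which bonds change, where does the transition state lie, and how high is the barrier?

At the reactant end of the path stand the azide `C=C[N:8]=[N+:5]=[N-:6]` and the alkyne `CC(C)[C:1]#[C:7]C`. The azide is a chain of three nitrogens: N8 carries the vinyl group, N5 in the middle bears the formal positive charge, and N6 at the end bears the formal negative charge. The alkyne holds the triple bond C7-C1, with a methyl group on C7 and an isopropyl group on C1. Written as one line, the reaction is `C=C[N:8]=[N+:5]=[N-:6].CC(C)[C:1]#[C:7]C>>C=C[n:8]1[n:5][n:6][c:1](C(C)C)[c:7]1C`.

As drawn, from left to right, this step is a 1,3-dipolar cycloaddition of an azide to an alkyne.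

The drawing pairs the atoms: N8 goes with C7, and N6 goes with C1. Two bonds form, N8-C7 and N6-C1. The product `C=C[n:8]1[n:5][n:6][c:1](C(C)C)[c:7]1C` contains a ring of five atoms, three nitrogens and two carbons. In that product the vinyl group stays on N8, the methyl group stays on C7 and the isopropyl group stays on C1. N5-N6 and C7-C1 join the same two atoms on both sides of the drawn reaction.

To put energies on this route, note that what follows is electronic energy at B3LYP-D3(BJ)/def2-SVP in the gas phase, with each barrier counted from the complex of the two partners, wherever nothing else is named. For the bonds, the bond orders are of Wiberg's kind, in the IAO basis. Along the path the bonds change in one stage.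

Where does the transition state lie?

The transition state comes at 29% of the stretch of the path in which the bonds change.

How long are N8-C7 and N6-C1 at that point, and what is the energy there?

29% of the way along the stretch of the path in which the bonds change, the electronic energy at B3LYP-D3(BJ)/def2-SVP in the gas phase lies 20.1 kcal/mol above the complex of the two partners; N8-C7 measures 2.28 Å (bond order 0.23), N6-C1 measures 2.12 Å (0.31).

Judged by how far the bond changes have come at the transition state, 21% on average (under 40% early, over 60% late), the transition state is early; the per cent of the stretch says where it lies on the way, which is another measure.

How high is the barrier?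

The calculation gives a barrier that comes to 20.1 kcal/mol above the complex of the two partners, in electronic energy at B3LYP-D3(BJ)/def2-SVP in the gas phase. Beside it stands a barrier that comes to 25.0 kcal/mol above the complex of the two partners, in electronic energy at ωB97M-V/def2-TZVP//B3LYP-D3(BJ)/def2-SVP in the gas phase.

On the product side of the transition state, the atoms to look at are again N8 and C7, and N6 and C1.

99% of the way along the stretch of the path in which the bonds change, the electronic energy at B3LYP-D3(BJ)/def2-SVP in the gas phase lies 44.1 kcal/mol below the complex of the two partners; N8-C7 measures 1.47 Å (bond order 1.13), N6-C1 measures 1.39 Å (1.25).

The point at 99% of that stretch is not the path's end: its energy stands 19.6 kcal/mol above the minimum at the product end of the path.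

Then comes a reaction energy of -63.7 kcal/mol between the minima at the two ends of the path, in electronic energy at B3LYP-D3(BJ)/def2-SVP in the gas phase.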